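Study notes on one substitution step, to reread later. The forecaster could see the two structures, the bonds that change, the level, the medium and what was asked, and it could see no number from the calculation. Everything in its forecast would have to come from the drawing.

The step as drawn: `c1cc[n:5]cc1.C=CC[CH2:8][Cl:9]>>C=CC[CH2:8][n+:5]1ccccc1.[Cl-:9]`

The step drawn here, read from left to right, is a Menshutkin-type alkylation of an azine at nitrogen by an alkyl halide.

Partner A is `c1cc[n:5]cc1`, which bears N5, and partner B is `C=CC[CH2:8][Cl:9]`, which bears C8 and Cl9.

Reading the drawing first. Partner A is a six-membered ring with one nitrogen in it. That nitrogen is N5, and it bears no substituent in partner A. Partner B is a chain of four carbons with a terminal alkene at one end and Cl9 on C8 at the other. Two changes are drawn: N5-C8 forms and C8-Cl9 breaks. On the right, N5 carries a formal positive charge and the chain, and Cl9 stands alone as chloride.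

Now the forecast, in brief. The forecaster reasoned that the alkene stands too far from C8 to matter, so partner B should behave like a plain primary alkyl chloride. It reasoned that two neutral molecules must build charge along the path, and that this would set the height of the barrier even with help from the polar medium. It expected C8-Cl9 to be stretched at the transition state and N5-C8 to be still long. The forecaster reasoned that a moderate nucleophile should have its forming bond not far advanced when the leaving group departs. The forecaster judged that the products would lie near the reactants or modestly below them, and that the transition state should be central.

Now the calculation, geometry first and energies at the end of these notes. I want the two bonds kept apart here, one at a time.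

The saddle point comes with a single imaginary frequency of 431i cm-1. Along the path the bonds change in one stage. Of the stretching of the two forming and breaking bonds in the imaginary mode, N5-C8 makes up 47%.

What length does the breaking bond have at the saddle point? The path runs from C8-Cl9 at 1.84 Å at the reactant end of the path to C8-Cl9 at 2.32 Å at the transition state. The forecast of 2.35 Å for C8-Cl9 was 0.03 Å too long, which counts as a hit.

The bond that forms comes next, with the same question. The optimised structures give N5-C8 at 1.48 Å at the product end of the path and N5-C8 at 2.24 Å at the transition state. The forecast of 2.10 Å for N5-C8 was 0.14 Å too short, which counts as a hit.

Lengths alone leave the look of the saddle point open, so bond orders are the next thing to write down. Bond orders are Wiberg bond orders in the IAO basis, at B3LYP-D3(BJ)/ma-def2-SVP (with p functions on hydrogen). The structure carries N5-C8 with a bond order of 0.27 at the transition state and C8-Cl9 with a bond order of 0.49. N5-C8 stands at 29% of its change in bond order, and C8-Cl9 stands at 48% of its change in bond order. The two forming and breaking bonds have made 39% of their change in bond order on average, with a synchronicity of 0.75 at the transition state. The blind forecast that the transition state would be central does not hold: the transition state is early.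

Energies now, starting with the convention for these notes. Unless something else is named, an energy here is an electronic energy with zero-point energy at ωB97M-V/def2-TZVP on geometries from B3LYP-D3(BJ)/ma-def2-SVP (with p functions on hydrogen) in a conductor-like polarizable continuum model of acetonitrile, and a barrier is counted from the separated molecules; the geometries were optimised in that medium too.

What does it cost to reach the saddle point, and who pays? The climb can be split into the price of bending each partner and what the two bent partners give back. The electronic distortion energy of partner A at B3LYP-D3(BJ)/ma-def2-SVP (with p functions on hydrogen) in a conductor-like polarizable continuum model of acetonitrile, 0.2 kcal/mol, is smaller than that of partner B, 21.3 kcal/mol. Against that stands an electronic interaction energy of -9.0 kcal/mol between the two distorted partners at the transition state at B3LYP-D3(BJ)/ma-def2-SVP (with p functions on hydrogen) in a conductor-like polarizable continuum model of acetonitrile. The 0.2 kcal/mol of electronic energy to distort partner A, the 21.3 kcal/mol of electronic energy to distort partner B and the electronic interaction energy of -9.0 kcal/mol between them add up to the barrier of 12.5 kcal/mol in electronic energy above the separated molecules at B3LYP-D3(BJ)/ma-def2-SVP (with p functions on hydrogen) in a conductor-like polarizable continuum model of acetonitrile.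

Then the frontier orbitals of the two separate partners, for the record. The gap from the HOMO of partner A to the LUMO of partner B at B3LYP-D3(BJ)/ma-def2-SVP (with p functions on hydrogen), 7.2 eV, is larger than the gap from the HOMO of partner B to the LUMO of partner A at B3LYP-D3(BJ)/ma-def2-SVP (with p functions on hydrogen), 6.2 eV.

One entry on the continuum belongs here too. Going from the gas phase to a conductor-like polarizable continuum model of acetonitrile at B3LYP-D3(BJ)/ma-def2-SVP (with p functions on hydrogen), both on the geometries optimised in a conductor-like polarizable continuum model of acetonitrile, in electronic energy, lowers the barrier, counted from the separated molecules, by 6.1 kcal/mol.

Between the two ends of the step lies a reaction energy in electronic energy with zero-point energy between the separate, relaxed molecules of the two sides at ωB97M-V/def2-TZVP//B3LYP-D3(BJ)/ma-def2-SVP (with p functions on hydrogen) in a conductor-like polarizable continuum model of acetonitrile that comes to -10.3 kcal/mol.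

Last comes the barrier itself, written out level by level. On the geometries optimised at B3LYP-D3(BJ)/ma-def2-SVP (with p functions on hydrogen), the saddle point's and those of the minima on both sides, the barrier in electronic energy with zero-point energy above the separated molecules in a conductor-like polarizable continuum model of acetonitrile comes to 12.6 kcal/mol at B3LYP-D3(BJ)/ma-def2-SVP (with p functions on hydrogen), 15.1 kcal/mol at B3LYP-D3(BJ)/def2-TZVP, 18.4 kcal/mol at PBE0-D3(BJ)/def2-TZVP, 20.0 kcal/mol at ωB97X-D/def2-TZVP and 19.6 kcal/mol at ωB97M-V/def2-TZVP. The blind forecast of 23.0 kcal/mol for the barrier in electronic energy with zero-point energy above the separated molecules at ωB97M-V/def2-TZVP//B3LYP-D3(BJ)/ma-def2-SVP (with p functions on hydrogen) in a conductor-like polarizable continuum model of acetonitrile was 3.4 kcal/mol too high.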